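`O[CH2:6]O.C[C:4](N)=[O:10]>>C[C:4](N)([OH:10])[CH:6](O)O` is the first reaction, and `C=C(C)[C:7]#[N:1].C[O:8][CH3:12]>>C=C(C)/[C:7](=[N:1]/[CH3:12])[O:8]C` is the second reaction. How far apart do the barriers lie, in electronic energy and in free energy, for methanediol adding across the carbonyl group of acetamide and for dimethyl ether adding across the cyano group of methacrylonitrile, and which of the two is the higher?

Methanediol opens the first reaction. Its carbon, C6, carries both hydroxyl groups, and H6 is a hydrogen on that carbon. Its partner is acetamide, with a methyl group and an amino group on the carbonyl carbon C4. O10 is the carbonyl oxygen.

Across the arrow, C6-H6 breaks. C6-C4 forms, and H6-O10 forms. C4-O10 drops to a single bond. That makes two bonds that form, one that breaks and one that changes its order.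

The product of the first reaction can be read atom by atom. C4 now carries four single bonds: to the methyl group, to the amino group, to O10 and to C6. O10 has become a hydroxyl group with the former H6 on it. C6 keeps its own two hydroxyl groups and its remaining hydrogen. The carbonyl group is gone. In its place stands a chain of three carbons with three hydroxyl groups and an amino group along it, and the carbon-carbon bond C6-C4 of that chain was absent at the start.

Methacrylonitrile opens the second reaction. Its cyano group is C7 triple-bonded to N1, and C7 hangs on an alkene carbon that also bears a methyl group and a methylene end. Dimethyl ether is its partner. There O8 links two methyl groups, and C12 is the carbon of the methyl group that moves.

Across the arrow, C12-O8 breaks. C12-N1 forms, and O8-C7 forms. C7-N1 goes from the triple bond of the cyano group to a double bond. Here too two bonds form, one breaks and one changes its order.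

The product of the second reaction can be read the same way. N1 now carries the methyl group of C12. O8 sits on C7 and keeps its other methyl group, which makes a methoxy group. C7 is bonded to the alkene carbon, to O8 and, by a double bond, to N1. The cyano group is gone, while the carbon-carbon double bond with its methyl group and methylene end stands in the product as it stood at the start.

The two drawings share a plan. In each, a bond of a saturated partner comes apart, and its two ends land on the two atoms of a multiple bond in the other partner. No drawn species carries a ring or a formal charge.

They part in what moves and in what receives it. In methanediol the moving end is a hydrogen, and it lands on oxygen. In dimethyl ether the moving end is a methyl group, and it lands on nitrogen. The other ends differ too: a carbon of methanediol lands on a carbonyl carbon, while the oxygen of dimethyl ether lands on a cyano carbon. One multiple bond is a double bond that ends single, and the other is a triple bond that ends double.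

Hydrogens stand in all four starting drawings. In methanediol they sit on the hydroxyl groups and on the carbon, and in acetamide on the amino group and the methyl group. In methacrylonitrile they sit on the methyl group and the methylene end, and in dimethyl ether on the methyl groups.

Looking at the atoms that carry the changing bonds, one or more of the bonds that form or break in the first reaction end at a hydrogen atom, in the second reaction none does; both start from two molecules and end as one; the two are paired because their electronic barriers lie within 5.0 kcal/mol, their heavy atoms within three, they share no molecule and are not of one class.

At the saddle point of each reaction the reacting atoms form a ring of four atoms.

The level is ωB97M-V/def2-TZVP on geometries from B3LYP-D3(BJ)/def2-SVP in the gas phase throughout; each barrier is counted from the separated molecules. A frequency calculation at B3LYP-D3(BJ)/def2-SVP gives the zero-point and thermal terms; the temperature is 298.15 K.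

The barrier of the first reaction, kind by kind, in kcal/mol: 77.3 (electronic energy), 74.8 (with zero-point energy), 74.0 (enthalpy), 87.3 (free energy, harmonic, 1 atm), 85.1 (free energy, low modes after Grimme, 1 M).

For the second reaction, in kcal/mol: 78.3 in electronic energy, 77.9 with zero-point energy, 77.5 as an enthalpy, 89.4 as a free energy (harmonic, 1 atm), 87.8 as a free energy (low modes after Grimme, 1 M).

Moving the standard state from 1 atm to 1 M lowers both free-energy barriers by 1.9 kcal/mol at 298.15 K (RT ln 24.46): in each reaction two molecules become one saddle point. Apart from the standard state, the last step moves the first reaction's barrier by -0.3 and the second's by +0.3 kcal/mol: the low modes' treatment after Grimme.

The two barriers, within 1.0 kcal/mol of each other in electronic energy, lie 2.7 kcal/mol apart in free energy (low modes after Grimme, 1 M), the second reaction's the higher. Step by step, the first reaction's barrier less the second's changes by -2.1 with zero-point energy, by -0.4 on the way to enthalpy, by +1.4 on the way to free energy and by -0.6 kcal/mol in the last step: together -1.7 kcal/mol, from -1.0 kcal/mol in electronic energy to -2.7 kcal/mol in free energy (low modes after Grimme, 1 M); a plus raises the first reaction's barrier against the second's. Of the four steps zero-point energy moves the gap most; in 57 of every 100 pairs of this kind (a hydrogen at the changing bonds in one reaction alone; both from two molecules to one) chosen as this one is, computed alike, in which one step leads at all, the same step leads; the parts of zero-point energy and of the step to free energy have opposite signs. Adding zero-point energy moves the first reaction's barrier by -2.5 and the second reaction's by -0.4 kcal/mol: the first reaction's step is the lower.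

C6-H6 is a bond of the carbon that carries both hydroxyl groups of methanediol.

The drawings show nine bonds to hydrogen at the start of the first reaction and eleven at the start of the second. Above 2,500 cm-1 the first reaction has nine modes in the two separate molecules and eight at the saddle point, the second eleven and eleven; in both the first count equals the number of bonds to hydrogen atoms; in the first reaction one bond to hydrogen breaks, C6-H6, and one such mode is missing at the saddle point; in the second reaction none breaks and none is missing. The modes above 2,500 cm-1 move the first reaction's barrier by -4.9 and the second's by +1.1 kcal/mol: the first reaction's part is the lower; all other modes together move the first's by +2.4 and the second's by -1.5 kcal/mol.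

The zero-point step is the lower where a hydrogen is among the atoms whose bonds form or break, as in 67 of 100 pairs of this kind; here every pair of the kind is counted, whichever step leads, and only the two zero-point steps are compared. The modes above 2,500 cm-1 are the stretches of the bonds to hydrogen; in the first reaction the hydrogen whose bond breaks has no such stretch at the saddle point, and that stretch's zero-point energy comes off the barrier; the modes above 2,500 cm-1 put 6.0 kcal/mol between the two zero-point steps, and all other modes together close 3.9 kcal/mol of that gap again.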